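How does this acid add to the carbodiimide, and in what order do the bonds change?

Let us start with the three bonds that have to change in `COC(=O)C[N:1]=[C:3]=[N:2]C.[O:6]=[CH:10][OH:7]>>COC(=O)C[NH:1]/[C:3](=[N:2]/C)[O:6][CH:10]=[O:7]`: N1-H7 and C3-O6 form, and O7-H7 breaks. As drawn, from left to right, this step is an addition of a carboxylic acid to a carbodiimide over a ring of six, giving the O-acylisourea.

Now take the structures atom by atom. In the carbodiimide `C[N:2]=[C:3]=[N:1]CC(=O)OC`, C3 is the central carbon, double-bonded to both N1 and N2. N1 carries the methylene group attached to the ester group, and N2 carries a methyl group. In the acid `[O:6]=[CH:10][OH:7]`, C10 is double-bonded to O6 and single-bonded to O7, and O7 holds H7. In the drawn product `C/[N:2]=[C:3](/[NH:1]CC(=O)OC)[O:6][CH:10]=[O:7]`, the former H7 is bonded to N1, O6 is bonded to C3, and O7 is the carbonyl oxygen on C10. So N1-C3 drops to a single bond, O6-C10 drops to a single bond, and C10-O7 rises to a double bond.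

That much can be read from the drawings. For what lies between the two ends, we turn to the calculation. For the numbers to come, unless something else is named, an energy here is an electronic energy at B3LYP-D3(BJ)/def2-SVP in the gas phase and a barrier is counted from the complex of the two partners. One more convention: by bond order is meant the Wiberg bond order in the IAO basis.

The atoms to watch are H7, N1, O7, C3 and O6. At 1% of the stretch of the path in which the bonds change, the electronic energy at B3LYP-D3(BJ)/def2-SVP in the gas phase is 4.8 kcal/mol above the complex of the two partners, with N1-H7 at 1.62 Å (bond order 0.18), C3-O6 at 2.48 Å (0.03), O7-H7 at 1.02 Å (0.67).

Where does the transition state lie? The transition state lies at 40% of the stretch of the path in which the bonds change.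

How high is that point? The calculation finds a barrier that comes to 15.8 kcal/mol in electronic energy above the complex of the two partners at B3LYP-D3(BJ)/def2-SVP in the gas phase. Beside it stands a barrier that comes to 17.6 kcal/mol in electronic energy above the complex of the two partners at ωB97M-V/def2-TZVP//B3LYP-D3(BJ)/def2-SVP in the gas phase.

Which has come further at the transition state, N1-H7 or C3-O6? At the transition state, C3-O6 is less advanced than N1-H7.

And how do the two bonds at H7 compare there? O7-H7 and N1-H7 are about equally far along at the transition state.

How far along is the transition state by bond order? The three forming and breaking bonds have made 49% of their change in bond order at the transition state, on average: by that measure (under 40% early, over 60% late) it is central; where it lies on the way, in per cent of the stretch, is another measure.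

Do the bonds change together or one after the other? Along the path N1-H7 changes before C3-O6.

Where does O7-H7 stand against C3-O6? Along the path O7-H7 changes before C3-O6.

And what of the two bonds that share H7? Along the path O7-H7 and N1-H7 change together.

At which points of the stretch do the three bonds reach the middle of their change? N1-H7 reaches half of its change at 36% of the stretch of the path in which the bonds change, O7-H7 reaches half of its change at 36% of that stretch, and C3-O6 reaches half of its change at 61% of that stretch.

As for the profile, the path has a single stage.

Now look at C3-O6 and O7-H7 once again, and at N1-H7 beside them. At 76% of the stretch of the path in which the bonds change, the electronic energy at B3LYP-D3(BJ)/def2-SVP in the gas phase is 7.9 kcal/mol above the complex of the two partners, with N1-H7 at 1.03 Å (bond order 0.77), C3-O6 at 1.68 Å (0.63), O7-H7 at 1.66 Å (0.11). At 76% of that stretch the path is not yet at its end: the energy there lies 13.9 kcal/mol above the minimum at the product end of the path. The calculation gives a reaction energy of -6.0 kcal/mol in electronic energy between the minima at the two ends of the path at B3LYP-D3(BJ)/def2-SVP in the gas phase.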